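What happens, bond by bond, when a phenyl triazine meets cyclopropene? Let us read the groups at the reacting atoms from the drawing: `c1ccc(-[c:3]2[n:4][cH:9][cH:7][n:6][n:10]2)cc1.C1[CH:5]=[CH:1]1>>c1ccc([C@@:3]23[N:4]=[CH:9][C@@H:7]([N:6]=[N:10]2)[C@@H:1]2C[C@H:5]32)cc1`. As drawn, from left to right, this step is a Diels-Alder reaction of an azine with an alkene.

A phenyl group sits on C3, the ring carbon between N4 and N10, and that carbon carries no hydrogen. C7, the other reacting ring carbon, carries one hydrogen and lies between N6 and C9. The azine is a triazine: its six-membered ring holds three nitrogens, N4, N6 and N10, and three carbons, C3, C7 and C9, with N6 and N10 bonded to each other and with one hydrogen on C9. The alkene is cyclopropene, a three-membered ring: C1 and C5 share the double bond, each bears one hydrogen, and each is bonded to the one methylene carbon, which has no label.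

Now read across to the right. The product is one molecule containing a bicyclic framework in which C3 and C7 are bridgeheads, joined by three bridges of two atoms each: N4 and C9, N10 and N6, C5 and C1. Two bonds are new, C3-C5 and C7-C1. No bond of the drawing is lost. C5-C1 drops to a single bond, in a cyclopropane ring fused to the new framework. C3-N4, C3-N10, N6-C7 and C9-C7 each drop to a single bond. N10-N6 rises to a double bond, and N4-C9 rises to a double bond. On the product side C3 has four neighbours: the phenyl group, N4, N10 and C5. C7 has its hydrogen, N6, C9 and C1.

One set of geometries, optimised at B3LYP-D3(BJ)/def2-SVP, serves both levels; the energies are electronic, in the gas phase; by reaction energy is meant the difference between the separate, relaxed molecules of the two sides. For this step the calculation gives a reaction energy of -33.6 kcal/mol at B3LYP-D3(BJ)/def2-SVP and of -39.2 kcal/mol at ωB97M-V/def2-TZVP; that is a shift of -5.6 kcal/mol. Among the 586 steps counted for this class, the median shift is -3.8 kcal/mol, with eight of ten between -5.1 kcal/mol and -2.7 kcal/mol; this step is among those counted and lies under that span. With a further step of this class in hand, take 3.8 kcal/mol off its reaction energy at B3LYP-D3(BJ)/def2-SVP to estimate the one at ωB97M-V/def2-TZVP; 1.3 kcal/mol is the margin (how far that span reaches from its median); such a margin covers the move from one level to the other and says nothing of the error left at the second. This step by the rule: -33.6 kcal/mol less 3.8 kcal/mol comes to -37.4 kcal/mol; the calculation at ωB97M-V/def2-TZVP has -39.2 kcal/mol; the difference, 1.8 kcal/mol, is outside the margin.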